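`C/[CH:5]=[CH:6]/[CH-:8][N+:1](c1ccc(C#N)cc1)=[CH2:3]>>C[C@H:5]1[CH2:3][N:1](c2ccc(C#N)cc2)[CH:8]=[CH:6]1`

`C/[CH:5]=[CH:6]/[CH-:8][N+:1](C1CCCC1)=[CH2:3]>>C[C@H:5]1[CH2:3][N:1](C2CCCC2)[CH:8]=[CH:6]1`

The two reactions drawn here belong to one class: read from left to right, each is a 1,5-electrocyclisation of a C-vinyl azomethine ylide.

Both reactions share the same five-atom chain. In the 4-cyanophenyl member and the cyclopentyl member alike, a methylene end, C3, is double-bonded to N1; N1 is bonded to C8; C8 is singly bonded to C6; and C6 is double-bonded to C5, which carries a methyl group. N1 bears a formal plus charge and C8 a formal minus charge. The reaction joins the two ends of this chain: C3-C5 forms and closes a ring. No bond is drawn as breaking. The remaining changes are shifts within the chain: N1-C3 drops to a single bond, C6-C5 drops to a single bond, and C8-C6 rises to a double bond. The one group that differs sits on N1. In the 4-cyanophenyl member it is a benzene ring with a cyano group opposite the point of attachment; in the cyclopentyl member it is a saturated ring of five carbons. N1 is not an end of the new bond, but it is bonded to C3, which is. Each product is a neutral five-membered ring of N1, C3, C5, C6 and C8, with the methyl group on C5 and the varied group on N1.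

The geometries come from the gas phase for both media; at 1.0 kcal/mol or less a gap counts as too close to call; all barriers here are electronic energies from one level, B3LYP-D3(BJ)/def2-SVP; the zero of both barriers is the reactant at its lowest located minimum.

In the gas phase, the 4-cyanophenyl member has a barrier of 8.4 kcal/mol and the cyclopentyl member one of 11.0 kcal/mol: the two lie 2.6 kcal/mol apart, and the 4-cyanophenyl member has the lower barrier.

In a conductor-like polarizable continuum model of toluene the calculation gives 8.3 kcal/mol for the 4-cyanophenyl member and 11.2 kcal/mol for the cyclopentyl member; the 4-cyanophenyl member's is the lower by 2.9 kcal/mol.

Between the gas phase and the conductor-like model of toluene the two barriers move by -0.1 kcal/mol (the 4-cyanophenyl member) and +0.2 kcal/mol (the cyclopentyl member); the cyclopentyl member's barrier less the 4-cyanophenyl member's makes a gap of +2.6 kcal/mol before the change and of +2.9 kcal/mol after, a move of 0.3 kcal/mol.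

Among 154 counted pairs that 112 reactions of the class form, a single barrier moves by a median of 0.2 kcal/mol, the gap of a pair by a median of 0.2 kcal/mol, signs left aside; eight of ten gaps stay within 0.4 kcal/mol; 79 of the pairs have a gap that is called in the gas phase: in the conductor-like model of toluene the order is kept in 69 of these, turned round in none and too close to call in 10; the class's count takes in this pair too.

If a further pair of this class is in question, the gap in the gas phase carries over to the conductor-like model of toluene as it is, within 0.4 kcal/mol in eight cases of ten; the barriers themselves move no further in this class: 0.2 kcal/mol in the median against 0.2 kcal/mol; these numbers leave aside how near the continuum model comes to the truth.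

With 0.3 kcal/mol, the move of this pair's gap lies within the allowance of 0.4 kcal/mol; the order of the two holds, with the 4-cyanophenyl member the lower in the gas phase as in the conductor-like model of toluene.

How often such an estimate holds was counted on some computed cases of the class; for further cases it may hold less often.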